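Where on its path does the saddle point of the step below lie, and where does that place it among the steps of its class? The answer begins at the reactant end of the path, before any bond has started to change, with the reaction as drawn: `C[BH-:5](C)[O+:3]=[C:7](C)CC(F)F>>C[B:5](C)[O:3][C@@H:7](C)CC(F)F`. The step drawn here, read from left to right, is a hydride shift from boron to carbon in the Lewis adduct of a borane and a carbonyl compound.

In the reactant, `C[BH-:5](C)[O+:3]=[C:7](C)CC(F)F`, boron B5 carries four substituents: two methyl groups, the hydrogen H5 and the oxygen O3. B5 bears a formal negative charge and O3 a formal positive charge. O3 is joined to C7 by a double bond as drawn. C7 has three neighbours: O3, the carbon of a methyl group and the carbon of a methylene group. That methylene group carries a difluoromethyl group, so the two fluorine atoms stand on the carbon next but one to C7. Neither C7 nor the methylene carbon bears a fluorine atom, and C7 bears no hydrogen in the reactant.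

B5 and C7 are both bonded to O3 at both ends of the step, and H5 passes from one of these neighbours of O3 to the other. One bond forms, H5-C7, and one bond breaks, B5-H5. C7-O3 drops to a single bond. B5-O3 is drawn as a single bond on both sides of the arrow. The two methyl groups on B5, the methyl group on C7 and the fluorinated chain keep their drawn connections throughout.

The product is `C[B:5](C)[O:3][C@@H:7](C)CC(F)F`, and no atom in it bears a formal charge. B5 carries three substituents: its two methyl groups and O3. O3 links B5 to C7. C7 carries four different substituents: the former H5, O3, the methyl group and the methylene group with its difluoromethyl end. C7 is therefore a stereocentre, and the product is drawn with one configuration at that atom.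

Counted from the minimum at the reactant end of the path, the energies are electronic, at B3LYP-D3(BJ)/def2-SVP in the gas phase; how far a bond has come is measured by the share made of its change in Wiberg bond order from end to end of the path. This step's barrier is 12.8 kcal/mol and its reaction energy -41.9 kcal/mol. The saddle point in numbers: H5-C7 1.94 Å (bond order 0.10) and B5-H5 1.26 Å (bond order 0.80). The 180 steps of its class, computed alike, have a median of 11% for how far the two forming and breaking bonds have come at the saddle point, and eight of ten lie between 4% and 14%; here it is 13% on the mean: this step lies at the upper edge of that span, within a point of its end. Up to a reaction energy of -37.6 kcal/mol, their median, these steps make up the more downhill half, with saddle points at a median of 12%; the other half at 9%: 3 points apart, the more downhill half the further along, but step by step the tie is weak (a correlation of -0.23 between reaction energy and progress; short of -0.50): in this class the two halves do not part clearly; this step is of the more downhill half. Beside two other classes computed alike, from the most downhill on, each with its median reaction energy and the median of how far the bonds have come at its saddle points: this step's class, 180 steps: -37.6 kcal/mol, 11%; a [3,3]-sigmatropic rearrangement of an allylic cyanate or thiocyanate to an isocyanate or isothiocyanate, 165 steps: -29.7 kcal/mol, 38%; a [2,3]-sigmatropic rearrangement of a propargylic sulfenate to an allenyl sulfoxide, 72 steps: +4.1 kcal/mol, 50%. In this step's class the bonds have come within 7 points of the class's median in eight of ten or more of the steps: so much to allow for on a next step of the class. At the more reliable ωB97M-V/def2-TZVP the median reaction energy for the [2,3]-sigmatropic rearrangement of a propargylic sulfenate to an allenyl sulfoxide would be about -4 kcal/mol in place of +4.1 kcal/mol, so over half of the steps counted for it are downhill, not uphill.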